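`Clc1ccc([C:2](=[O:5])[CH2:9][SiH3:7])cc1`

Can you walk me through what happens when the silyl group on C9 moves over to O5?

The bond Si7-O5 has to be made and the bond Si7-C9 has to be broken, in the step `Clc1ccc([C:2](=[O:5])[CH2:9][SiH3:7])cc1>>Clc1ccc([C:2]([O:5][SiH3:7])=[CH2:9])cc1`. Read the left side of that drawing atom by atom. C2 carries the chlorophenyl ring, a double bond to O5 and a single bond to C9. C9 is a methylene carbon, and it holds the silyl group through Si7. Count the neighbours of Si7 there: C9 and three hydrogens. O5 is bonded to C2 alone. On the right side the neighbours of Si7 are O5 and three hydrogens, and C9 has become a terminal methylene end. The drawing also asks that C2-O5 drops to a single bond and C9-C2 rises to a double bond. C2 keeps its ring on both sides, and the ring with its chlorine stays as drawn.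

The step drawn here, read from left to right, is a 1,3-shift of a silyl group from carbon to oxygen.

The chain of three atoms O5, C2 and C9 is the track of this shift: Si7 stands on one end of it at the left and on the other end at the right.

To put energies on this walk, we need a convention: the level is B3LYP-D3(BJ)/def2-SVP in the gas phase, the energies are given in electronic energy and a barrier is counted from the minimum at the reactant end of the path, unless something else is named. For the bonds, the bond orders are of Wiberg's kind, in the IAO basis. The path has a single stage.

Now keep your eyes on Si7 with its two partners, O5 and C9: once 1% of the stretch of the path in which the bonds change lies behind, the electronic energy at B3LYP-D3(BJ)/def2-SVP in the gas phase has come to 7.3 kcal/mol above the minimum at the reactant end of the path; Si7-O5 measures 2.53 Å (bond order 0.07), Si7-C9 measures 1.93 Å (0.86).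

The atom to watch from here on is still Si7, and the next thing to locate on the way is the saddle point. Where along the way does the transition state lie? The transition state lies at 62% of the stretch of the path in which the bonds change. How far have the changing bonds come by then, in bond order? The two forming and breaking bonds have made 55% of their change in bond order at the transition state, on average: by that measure (under 40% early, over 60% late) it is central; where it lies on the way, in per cent of the stretch, is another measure. And how high is that transition state? The calculation gives a 30.3 kcal/mol barrier at B3LYP-D3(BJ)/def2-SVP in the gas phase, in electronic energy, above the minimum at the reactant end of the path. Beside it stands a 26.4 kcal/mol barrier at ωB97M-V/def2-TZVP//B3LYP-D3(BJ)/def2-SVP in the gas phase, in electronic energy, above the minimum at the reactant end of the path.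

Now go past the saddle point and look once more at Si7 between its partners, reading off O5 and C9 in the same way as at the opening point: once 97% of the stretch of the path in which the bonds change lies behind, the electronic energy at B3LYP-D3(BJ)/def2-SVP in the gas phase has come to 11.2 kcal/mol above the minimum at the reactant end of the path; Si7-O5 measures 1.74 Å (bond order 0.73), Si7-C9 measures 2.63 Å (0.05).

From the point at 97% of that stretch the energy has 15.6 kcal/mol yet to fall to the minimum at the product end of the path. The step as drawn carries a -4.4 kcal/mol reaction energy at B3LYP-D3(BJ)/def2-SVP in the gas phase, in electronic energy, between the minima at the two ends of the path.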